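The bonds to be made and broken, named by their atom labels, are read from this drawing: `CC[C:8]#[N+:5][N-:7]/[C:2](OC)=[N:6]/C>>CC[c:8]1[n:5][n:7][c:2](OC)[n:6]1C`.

As drawn, from left to right, this step is a ring closure of an N-imidoyl nitrile imine to a 4H-1,2,4-triazole.

Which bond is new? C8-N6 forms, and it is the one bond that the drawing adds. Between the labelled atoms, no bond is lost outright; every other drawn change is a change of bond multiplicity.

What does the reactant look like? It is an open chain of five labelled atoms, running C8, N5, N7, C2, N6. C8 carries the ethyl group and is triple-bonded to N5. N5 bears a formal positive charge, and its neighbour N7 bears a formal negative charge. N7 is joined by a single bond to C2, which carries the methoxy group and a double bond to N6. N6 carries the methyl group.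

Which atoms meet? C8 and N6 are the two ends of this chain, so the new bond closes it.

Which bonds change their drawn multiplicity? C8-N5 drops to a double bond. C2-N6 drops to a single bond. N7-C2 rises to a double bond.

What is new in the product? It has a five-membered ring, closed by C8-N6, and both formal charges are gone. C8 now bears the ethyl group, C2 the methoxy group and N6 the methyl group.

Harmonic frequencies, geometries and energies all come from B3LYP-D3(BJ)/def2-SVP; an ideal gas, 1 atm, 298.15 K; both barriers are heights above the reactant at its lowest located minimum; throughout this class one molecule passes through the saddle point. From electronic to Gibbs free energy a barrier adds three changes: zero-point energy, thermal enthalpy, and entropy times minus the temperature. This step's correction, +0.8 kcal/mol, is the barrier in free energy, 6.1 kcal/mol, less the electronic barrier, 5.3 kcal/mol. +1.8 kcal/mol is the entropy term by itself: translation and nearly all rotation of the single molecule carry through to the saddle point unchanged. The median of the corrections over 65 counted steps of this class is +0.6 kcal/mol; between 0.0 kcal/mol and +1.2 kcal/mol lie four of five; the step told here lies inside that range. The class's lesson for a further step: electronic barrier plus 0.6 kcal/mol for the barrier in free energy; a margin of 0.6 kcal/mol covered at least four in five counted steps. Tried on this step: 5.3 kcal/mol and 0.6 kcal/mol add up to 5.9 kcal/mol; the calculation gives 6.1 kcal/mol: 0.2 kcal/mol off, inside the margin.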